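`C[C:4](C)=[N+:6](c1c(F)c(F)c(F)c(F)c1F)[BH3-:5]`

Look for two bonds, H5-C4 and B5-H5, in this step: `C[C:4](C)=[N+:6](c1c(F)c(F)c(F)c(F)c1F)[BH3-:5]>>C[CH:4](C)[N:6](c1c(F)c(F)c(F)c(F)c1F)[BH2:5]`. As drawn, from left to right, this step is a hydride shift from boron to carbon in the Lewis adduct of a borane and an imine. The step starts from the Lewis adduct of the borane and the imine, and the B-N bond stays; the saddle point and the path are computed here for that adduct alone, in the gas phase.

What do you see on the left? You see one molecule, the adduct, in which the boron atom B5 bears three hydrogens, and H5 is one of them. B5 carries a formal negative charge, and N6 carries a formal positive charge. What about C4? It is the carbon of the imine, double-bonded to N6, and it carries two methyl groups. N6 also bears a pentafluorophenyl group: a six-membered carbon ring attached through one ring carbon, with a fluorine on each of the other five.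

And on the right? Again you see one molecule, this time an aminoborane. Which bond is new there? H5-C4 forms, so C4 now holds a hydrogen beside its two methyl groups. Which bond is gone? B5-H5 is lost, and you are left with two hydrogens on B5. What becomes of the double bond? C4-N6 drops to a single bond, and C4 now belongs to an isopropyl group on N6. And the formal charges? Look at B5 and N6 on the right: both are drawn neutral.

The level is B3LYP-D3(BJ)/def2-SVP in the gas phase, for geometries and harmonic frequencies too; the two reaction energies told here are taken between the reactant and the product, each at its lowest located minimum, as the product side's energy less the reactant side's; in this class one molecule becomes another. For this step the calculation gives a reaction energy of -27.0 kcal/mol in electronic energy and of -24.1 kcal/mol with zero-point energy: its correction is +2.9 kcal/mol. The correction is a change in zero-point energy, the energy that every vibration keeps even at absolute zero: no molecule is gained or lost here, so the correction reflects stiffer or softer vibrations, not more or fewer of them. Across all classes, over 14,077 computed steps in which one molecule becomes another (none larger than 26 non-hydrogen atoms), the corrections centre on a median of 0.0 kcal/mol, with four in five between -0.9 kcal/mol and +1.8 kcal/mol; where no class is known, nothing is added to the electronic reaction energy; keep a margin of 1.8 kcal/mol. Narrowed to this class (90 counted steps) the median correction is +1.8 kcal/mol and four in five fall between +1.1 kcal/mol and +2.8 kcal/mol; this step lies over that range. To estimate the reaction energy with zero-point energy of a further step of this class, add 1.8 kcal/mol to its electronic reaction energy and allow 1.0 kcal/mol (how far that range reaches from its median); what the margin covers is the correction's spread, not the error of a reaction energy. Worked on this step, the rule by the count of molecules keeps -27.0 kcal/mol; computed: -24.1 kcal/mol; 2.9 kcal/mol apart, outside the count's margin of 1.8 kcal/mol. By the class's rule the estimate is -27.0 kcal/mol plus 1.8 kcal/mol, or -25.2 kcal/mol: a gap of 1.1 kcal/mol to the computed -24.1 kcal/mol, outside that rule's margin of 1.0 kcal/mol; here the class's rule comes nearer.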